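A: Start with the drawing, `COC(OC)/[CH:9]=[CH:3]/[CH:7]=[CH:5]\[CH:4]=[CH2:6]`. It is an open chain of six carbons with three double bonds, C9 to C3, C7 to C5 and C4 to C6. C9 carries the dimethoxymethyl group, a saturated carbon with two methoxy groups on it. C6 is an unsubstituted methylene end.

B: And the product?

A: `COC(OC)[C@@H:9]1[CH2:6][CH:4]=[CH:5][CH:7]=[CH:3]1`, a six-membered ring with two double bonds. C6-C9 forms. C4-C5 rises to a double bond, and C7-C3 rises to a double bond. C6-C4 drops to a single bond, C5-C7 drops to a single bond, and C3-C9 drops to a single bond. C9 becomes a stereocentre that still bears the acetal carbon.

B: What would one say from the structures alone?

A: A forecaster who saw only the drawings reasoned that the acetal carbon is saturated and not conjugated with the triene. It reasoned that the group should therefore do little to the electronic side of the closure. The barrier was expected to sit close to that of an unsubstituted triene closing in the same way.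

B: And the position of the saddle point?

A: The forecaster argued that trading a pi bond for a sigma bond should release energy and pull the saddle point toward the reactant. It reasoned that the two chain ends would nevertheless have to travel some distance to bond. The forecaster concluded that the two effects should balance in the middle. It pictured all six bond changes as one synchronous event, so no intermediate was expected.

B: Then conventions, and after that the path.

A: On the energies, what follows is electronic energy at B3LYP-D3(BJ)/def2-SVP in the gas phase wherever nothing else is named, with each barrier counted from the minimum at the reactant end of the path. On the bonding measures, by bond order is meant the Wiberg bond order in the IAO basis, by charge the IAO charge.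

B: Where do the two chain ends stand at the start of the stretch?

A: In the calculation, at 2% of the stretch of the path in which the bonds change the electronic energy at B3LYP-D3(BJ)/def2-SVP in the gas phase is 9.8 kcal/mol above the minimum at the reactant end of the path, with C6-C9 at 2.76 Å (bond order 0.06).

B: Next I want the top. Where does it lie?

A: By the computed path, the transition state lies at 48% of the stretch of the path in which the bonds change. As to its position: the blind forecast that the transition state would be central holds: judged by how far the bond changes have come, the transition state is central.

B: How high is it?

A: The climb comes out as a barrier of 20.3 kcal/mol in electronic energy above the minimum at the reactant end of the path at B3LYP-D3(BJ)/def2-SVP in the gas phase. A single-point energy on the same geometry gives a barrier of 24.3 kcal/mol in electronic energy above the minimum at the reactant end of the path at ωB97M-V/def2-TZVP//B3LYP-D3(BJ)/def2-SVP in the gas phase.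

B: Set that against the number named in advance.

A: The blind forecast of 29.0 kcal/mol for the barrier in electronic energy above the minimum at the reactant end of the path at B3LYP-D3(BJ)/def2-SVP in the gas phase came out 8.7 kcal/mol too high.

B: Now past the top. What does the new bond look like on the product side?

A: Look at the same pair of atoms again: at 74% of the stretch of the path in which the bonds change the electronic energy at B3LYP-D3(BJ)/def2-SVP in the gas phase is 11.5 kcal/mol above the minimum at the reactant end of the path, with C6-C9 at 1.97 Å (bond order 0.80).

B: Is there any plateau or second event between the ends?

A: Regarding the shape of the profile, the blind forecast that the path would run in one stage holds: the path runs in one stage.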